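`NC(=O)CC[CH2:3][OH:5]`

What does the barrier of this step come to in two kinds of calculation, and what do I allow for on a next step like it?

Look first at what the drawing puts on the reacting atoms: C3 carries O5, H3, a further hydrogen and a methylene group, and O5 carries H5. A second methylene group leads on from there to a primary amide group at the far end of the chain. The reaction is `NC(=O)CC[CH2:3][OH:5]>>[H][H].NC(=O)CC[CH:3]=[O:5]`. Sorted by what happens to the bonds, this step stands with steps that start from one molecule, from two public data sets, recomputed alike, in which likewise a hydrogen-hydrogen bond forms, a carbon-hydrogen bond breaks, a hydrogen-oxygen bond breaks and a carbon-oxygen single bond becomes a double bond. For the class it counts which bonds change and which of them share an atom, nothing else in the molecule; no member has more than 9 non-hydrogen atoms.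

The reactant `NC(=O)CC[CH2:3][OH:5]` is one open-chain molecule, a primary alcohol with the amide at its other end, and no second reactant is drawn. The two hydrogens that leave stand on neighbouring atoms, H3 on carbon and H5 on oxygen. C3-H3 breaks, O5-H5 breaks, and H3-H5 forms, giving the hydrogen molecule `[H][H]`. At the saddle point, C3, O5, H5 and H3 form a ring of four atoms. C3-O5 rises to a double bond. The organic product `NC(=O)CC[CH:3]=[O:5]` is an aldehyde: C3 now bears the double bond to O5 and one hydrogen, and O5 bears no hydrogen.

Electronic energies in the gas phase, barriers from the minimum at the reactant end of the path; both levels on geometries from B3LYP-D3(BJ)/def2-SVP. This step's barrier reads 86.6 kcal/mol at B3LYP/def2-SVP and 86.1 kcal/mol at B3LYP-D3(BJ)/def2-SVP, a move by -0.5 kcal/mol. Eight of ten of the 106 steps of its class computed alike show a move between -1.0 kcal/mol and -0.3 kcal/mol, with a median of -0.5 kcal/mol: this step lies inside that span. The class's median move is small, -0.5 kcal/mol, so it is the allowance that counts; take the barrier at B3LYP/def2-SVP of a next step computed alike and add the median of its class; the barrier at B3LYP-D3(BJ)/def2-SVP should lie within 0.5 kcal/mol of that: eight of ten or more of the counted steps lay inside. If nothing is added, this step's barrier at B3LYP/def2-SVP is 0.5 kcal/mol off the one at B3LYP-D3(BJ)/def2-SVP; once the median is added the distance is 0.0 kcal/mol (the sum: 86.1 kcal/mol): within the allowance. This step is one of the 106 steps counted.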